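`C=[C:5]1[O:9][C:3](=O)[N:2]1N`

Four atoms make up the ring in which everything happens: N2, C3, O9 and C5. In `C=[C:5]1[O:9][C:3](=O)[N:2]1N` they are joined one to the next, N2 to C3, C3 to O9, O9 to C5 and C5 back to N2. C3 carries a carbonyl oxygen outside the ring, C5 carries a methylene end, and N2 carries an amino group. The products are `O=[C:3]=[O:9]` and `C=[C:5]=[N:2]N`, so the ring has to come apart along two opposite sides. N2-C3 breaks, and C5-O9 breaks. The two sides that stay are kept in the fragments: C3-O9 rises to a double bond in the carbon dioxide that leaves, and N2-C5 rises to a double bond in the other fragment, where C5 ends up doubly bonded on both sides. At the saddle point the reacting atoms form a ring of these same four atoms.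

As someone who makes compounds and only reads calculations, I want to know one thing before anything else: how high is the climb to that saddle point, and how much does the answer depend on the level named beside it? For the conventions, barriers are counted from the minimum at the reactant end of the path; unless something else is named they are given in electronic energy, in the gas phase, at B3LYP-D3(BJ)/def2-SVP. The saddle point and the minima on either side of it were optimised at that level, and every other level is a single point on those geometries.

Start at the geometry's own level, where the calculation gives a 39.7 kcal/mol barrier in electronic energy above the minimum at the reactant end of the path at B3LYP-D3(BJ)/def2-SVP in the gas phase. The energy change across the step appears as a reaction energy in electronic energy between the minima at the two ends of the path at B3LYP-D3(BJ)/def2-SVP in the gas phase that comes to -8.5 kcal/mol.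

What happens when the dispersion term is left off? The calculation then gives a 40.3 kcal/mol barrier in electronic energy above the minimum at the reactant end of the path at B3LYP/def2-SVP//B3LYP-D3(BJ)/def2-SVP in the gas phase. As for the size of that change, at B3LYP-D3(BJ)/def2-SVP, in electronic energy, the D3(BJ) dispersion term moves the barrier, counted from the minimum at the reactant end of the path, by 0.5 kcal/mol, which counts as about the same.

Next comes a change of both functional and basis set. Here the calculation gives a 44.3 kcal/mol barrier in electronic energy above the minimum at the reactant end of the path at M06-2X/def2-TZVP//B3LYP-D3(BJ)/def2-SVP in the gas phase. Set against B3LYP-D3(BJ)/def2-SVP, M06-2X/def2-TZVP//B3LYP-D3(BJ)/def2-SVP raises the barrier, counted from the minimum at the reactant end of the path, by 4.6 kcal/mol, both in electronic energy in the gas phase. For the step as a whole this level yields a reaction energy in electronic energy between the minima at the two ends of the path at M06-2X/def2-TZVP//B3LYP-D3(BJ)/def2-SVP in the gas phase that comes to -7.9 kcal/mol.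

The final level keeps that basis set and changes the functional again. The calculation gives a 42.7 kcal/mol barrier in electronic energy above the minimum at the reactant end of the path at ωB97M-V/def2-TZVP//B3LYP-D3(BJ)/def2-SVP in the gas phase, and for the two ends of the path a reaction energy in electronic energy between the minima at the two ends of the path at ωB97M-V/def2-TZVP//B3LYP-D3(BJ)/def2-SVP in the gas phase that comes to -7.2 kcal/mol. Set against B3LYP-D3(BJ)/def2-SVP, ωB97M-V/def2-TZVP//B3LYP-D3(BJ)/def2-SVP raises the barrier, counted from the minimum at the reactant end of the path, by 3.0 kcal/mol, both in electronic energy in the gas phase.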